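Begin with what sits around the reacting atoms in the reaction as drawn: `COc1cccc([C:4]2=[CH:5][CH2:8]N(C)[CH2:7]2)c1>>COc1cccc(-[c:4]2[cH:5][cH:8]n(C)[cH:7]2)c1.[H][H]`. The step drawn here, read from left to right, is a loss of dihydrogen from a five-membered ring (a 1,4-elimination across the ring).

What molecule do you have on the left? It has a ring of five members, made of C4, C5, C8, C7 and one nitrogen, and that nitrogen carries a methyl group. The ring holds one double bond, C5-C4. C4 bears the aryl group, a benzene ring with a methoxy group meta to the point of attachment, and C4 has no hydrogen. C5 has one hydrogen.

Which atoms give up hydrogen? Look at the two methylene carbons, C8 and C7. Each stands directly on the nitrogen, and each has two hydrogens: on C8 you find H8 and a second hydrogen, on C7 you find H7 and a second one. C8 is bonded to C5, and C7 is bonded to C4, the carbon with the aryl group. These two carbons flank the nitrogen and are not bonded to each other.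

What has to change? H8-C8 breaks, C7-H7 breaks, and H8-H7 forms, which gives the dihydrogen on the right. C8 and C7 each keep one hydrogen. C8-C5 rises to a double bond, C4-C7 rises to a double bond, and C5-C4 drops to a single bond, all in the same step. The new ring is a pyrrole, its nitrogen bearing the methyl group and C4 the aryl group.

Electronic energies in the gas phase, barriers from the reactant at its lowest located minimum; both levels on geometries from B3LYP-D3(BJ)/def2-SVP. +2.1 kcal/mol: by so much this step's barrier moves from B3LYP-D3(BJ)/def2-SVP, 45.9 kcal/mol, to ωB97M-V/def2-TZVP, 48.0 kcal/mol. The class's own record, 149 steps computed alike: a median move of +2.8 kcal/mol, eight of ten from +2.2 kcal/mol to +3.6 kcal/mol: this step lies under the lower end of that span. Add the class's median to a barrier at B3LYP-D3(BJ)/def2-SVP: in eight of ten or more of these steps the sum lay within 0.8 kcal/mol of the barrier at ωB97M-V/def2-TZVP; on a next step of the class allow for as much. For this step the sum is 48.7 kcal/mol and the barrier at ωB97M-V/def2-TZVP 48.0 kcal/mol: 0.7 kcal/mol apart, within the allowance.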